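`c1c(/C=N/n2c(C)cs/c2=[N:7]\[CH:5]2[CH2:4][CH2:1][CH2:2][CH2:3][CH2:6]2)cc(c(c1O)O)O`

A: The part that moves is the carbon ring C5-C4-C1-C2-C3-C6 in this molecule.

`c1c(/C=N/n2c(C)cs/c2=[N:7]\[CH:5]2[CH2:4][CH2:1][CH2:2][CH2:3][CH2:6]2)cc(c(c1O)O)O`

B: No bond forms or breaks: this is a cyclohexane ring leaving its chair.

A: C5 carries N7, and N7 is double-bonded to a carbon of a sulfur-containing ring with a methyl group on it. The nitrogen of that ring holds a hydrazone arm ending in a phenyl ring with hydroxyl groups.

B: In the chair, N7 on C5 is axial. The two minima are a chair and a twist-boat. A chair with an axial group need not be the lower of the ring's two chairs.

A: The neural network potential OrbMol v2 provided both energies and geometries. Before the numbers arrive, tell me the forecast made from the drawing alone.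

B: The forecaster began from the bare ring, where leaving a chair meant passing through a strained half-chair with several torsions eclipsed at once. N7 was judged slim at the point of attachment, and its lone pair and double bond could turn away from the ring, which made its axial penalty look small. The large heterocycle and the hydrazone arm were taken as spectators, with some dispersion contact to the ring hydrogens in both start and end. The forecaster reasoned that entering the twist-boat would give the group on C5 a roomier site and relieve its mild repulsion with the hydrogens on C1 and C3. Barrier and end energy were therefore both expected to fall slightly below those of the parent ring. Extra eclipsing around C5 at the half-chair was thought to take back part of that gain in the barrier.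

A: Now the calculation.

B: The scale is gas-phase electronic energy, from the first minimum, except where stated.

A: The ring crosses an 11.8 kcal/mol barrier in electronic energy.

B: The path was followed from one starting conformer.

A: With thermal terms added, the ring faces a barrier of 11.8 kcal/mol in free energy at 298 K, low modes treated after Grimme. Now the verdict on the forecast. For the barrier in electronic energy the forecast was 10.2 kcal/mol, 1.6 kcal/mol too low.

B: The end lies 5.8 kcal/mol above the start in electronic energy. In free energy at 298 K the end lies at 5.6 kcal/mol against the start. The calculation also gives a return barrier of 6.0 kcal/mol in electronic energy.

A: On the end minus the start in electronic energy the forecaster gave 5.2 kcal/mol, which is 0.6 kcal/mol too low.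

B: The potential approximates ωB97M-V in def2-TZVPD.

A: The ring's puckering amplitude is 0.57 Å in the chair, 0.58 Å at the saddle and 0.79 Å in the twist-boat.

B: The step ends before the other chair, which was left out.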